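A: First thought of the forecaster on seeing `c1(-c2[nH]nnn2)c[n:7]c2cc(ccn2c1=O)/C=C/c1nc(C(C)C)cs1.[Br:9][CH2:1]C=C>>C(=C\c1nc(C(C)C)cs1)/c1ccn2c(c1)[n+:7]([CH2:1]C=C)cc(c2=O)-c1nnn[nH]1.[Br-:9]`: the neutral ring nitrogen N7 should attack C1 from the back side and push out bromide in a single displacement.

B: What class of step is that, as drawn?

A: In kind, the step is a halide displacement at carbon by the ring nitrogen of a pyridine-type ring.

B: What did the forecaster make of the charges?

A: The forecaster reasoned that two neutral partners should become a cation and a bromide anion. It judged that separation to be costly, even with bromide as a good leaving group.

B: What should help the attack?

A: The forecaster argued that the vinyl group should stabilise the trigonal, partly cationic C1. It reasoned that the bridgehead nitrogen should feed density into N7. The thiazole arm was expected to spread the incoming positive charge. The large heterocycle was expected to help keep the departing bromide close.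

B: And what should count against it?

A: The forecaster reasoned that the ring carbonyl and the tetrazole should draw density away. It thought the ring hydrogens beside N7 should work against the attack.

B: And the two bonds that change?

A: The forecaster concluded that charge separation would demand a late transition state. It expected C1-Br9 to be clearly stretched. N7-C1 should stay longer than in the product.

B: Now the calculation.

A: The origin of both geometries and energies is a neural network potential, OrbMol v2. The measure is gas-phase free energy (low modes treated after Grimme, 1 atm and 298 K), from the two partners' complex, unless noted.

B: How high does the step stand?

A: The computation finds a barrier of 35.3 kcal/mol. The blind guess of 24.5 kcal/mol for the barrier was 10.8 kcal/mol too low. The path was traced from one starting conformer.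

B: What is the geometry around C1 at the transition state?

A: The computed structure shows N7-C1-Br9 at 152° at the saddle point.

B: And the bonding between those atoms?

A: Bond orders (Wiberg) and charges come from GFN2-xTB. The two changing bonds come out with an N7-C1 bond order of 0.38 at the saddle point and a C1-Br9 bond order of 0.39.

B: Now the lengths, beginning with the bond that forms.

A: For this bond the computed structures have N7-C1 at 1.49 Å at the product end and N7-C1 at 1.95 Å at the saddle. The guess of 2.02 Å for N7-C1 proved 0.07 Å too long.

B: And the bond that breaks?

A: Here the optimised geometries show C1-Br9 at 1.97 Å at the reactant end of the path and C1-Br9 at 2.62 Å at the saddle point. The forecast of 2.50 Å for C1-Br9 lay 0.12 Å too short. The potential approximates ωB97M-V/def2-TZVPD.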